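On seeing `C/[N:1]=[C:2](\[S:6]C)[C:4](C)=[C:3]=[O:5]>>C[N:1]=[C:2]=[C:4](C)[C:3]([S:6]C)=[O:5]`, one thought comes up at once: watch the sulfur. S6 is bonded to C2 on the left of the arrow and to C3 on the right. One bond forms, S6-C3, and one breaks, S6-C2, both at the same sulfur. As drawn, C2-C4 rises to a double bond and C4-C3 drops to a single bond. As drawn, from left to right, this step is a 1,3-shift that turns an imidoylketene into an oxoketenimine.

What should the crossing cost? The forecaster pictured a bridged arrangement with sulfur between C2 and C3 while the double bonds shift along the chain. It reasoned that the lone pairs on sulfur could reach the empty orbital of the ketene carbon C3. The forecaster thought that a large and polarizable sulfur with long, weak bonds to carbon should make this bridge easy to reach. The conjugated thioimidate would still have to be disrupted, and that should cost energy. The forecaster judged the barrier from these two opposing pulls.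

What distances should the bridge have? The forecaster assumed that both partial bonds would be stretched past a normal single bond between sulfur and carbon. It reasoned that the breaking bond to C2 would be a little shorter than the forming bond to C3.

And what look should the transition state have? The forecaster argued that sulfur must stand roughly equidistant from the two carbons for the bonding switch to occur, and that this would make the transition state central.

Now the height of the crossing. Unless something else is named, an energy here is an electronic energy at ωB97X-D/def2-SVP on geometries from B3LYP-D3(BJ)/def2-SVP in the gas phase, and a barrier is counted from the minimum at the reactant end of the path. The calculation gives a 13.7 kcal/mol barrier in electronic energy above the minimum at the reactant end of the path at ωB97X-D/def2-SVP//B3LYP-D3(BJ)/def2-SVP in the gas phase. The blind forecast of 22.0 kcal/mol for the barrier in electronic energy above the minimum at the reactant end of the path at ωB97X-D/def2-SVP//B3LYP-D3(BJ)/def2-SVP in the gas phase came out 8.3 kcal/mol too high.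

From end to end the step has a reaction energy of -5.0 kcal/mol in electronic energy between the minima at the two ends of the path at ωB97X-D/def2-SVP//B3LYP-D3(BJ)/def2-SVP in the gas phase. The path has a single stage.

Next come the distances around the sulfur, beginning with the bond that breaks. The reactant has S6-C2 measuring 1.84 Å at the reactant end of the path. The optimised structure has S6-C2 measuring 2.25 Å at the transition state. The forecast of 2.25 Å for S6-C2 came out exactly right, which counts as a hit.

The bond that forms comes next. The product has S6-C3 measuring 1.81 Å at the product end of the path. The transition state holds S6-C3 measuring 2.01 Å at the transition state. The forecast of 2.35 Å for S6-C3 came out 0.34 Å too long. Side by side, S6-C2 at the transition state, 2.25 Å, is longer than S6-C3, 2.01 Å. The guess that the breaking bond would be the shorter of the two does not hold.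

What do the bonds themselves look like at this point? The bond orders are of Wiberg's kind, in the IAO basis and the charges are IAO charges, at B3LYP-D3(BJ)/def2-SVP. Around the sulfur the structure shows S6-C3 with a bond order of 0.68 at the transition state and S6-C2 with a bond order of 0.45. Along the chain it shows C2-C4 with a bond order of 1.29 and C4-C3 with a bond order of 1.30. The two outer links carry N1-C2 with a bond order of 2.04 and C3-O5 with a bond order of 1.81.

How are the charges spread over the reacting atoms? At C2 they run from a charge of 0.07 e on C2 at the reactant end of the path to a charge of 0.20 e on C2 at the transition state. At C3 the values run from a charge of 0.43 e on C3 at the reactant end of the path to a charge of 0.29 e on C3 at the transition state. The sulfur goes from a charge of 0.06 e on S6 at the reactant end of the path to a charge of 0.12 e on S6 at the transition state.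

The remaining question is where on the path the saddle point stands. S6-C3 stands at 65% of its change in bond order, and S6-C2 stands at 52% of its change in bond order. On average the two forming and breaking bonds stand at 59% of their change in bond order, with a synchronicity of 0.89 at the transition state. The blind forecast that the transition state would be central holds: the saddle point is central.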